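`C[C:1]1=[CH:4]C[CH:6]=[CH:2]1.FC(F)(F)[CH:7]=[O:5]>>C[C:1]1=[CH:2][C@H:6]2C[C@@H:4]1[O:5][C@H:7]2C(F)(F)F`

`Cl[C:1]1=[CH:4]C[CH:6]=[CH:2]1.FC(F)(F)[CH:7]=[O:5]>>FC(F)(F)[C@H:7]1[C@@H:6]2C[C@@H:4]([C:1](Cl)=[CH:2]2)[O:5]1`

The two reactions shown share their class: either one, taken from left to right as drawn, is a hetero-Diels-Alder reaction of a diene with a heterodienophile.

The methyl member and the chloro member share one partner and one set of bond changes. On the left-hand side of each stand two molecules: trifluoroacetaldehyde, whose carbon C7 carries the trifluoromethyl group and is double-bonded to O5, and a five-membered carbon ring with the double bonds C1-C4 and C6-C2, in which an unlabelled methylene carbon links C4 and C6. On the right-hand side of each stands one bicyclic molecule. Two bonds form, C6-C7 and C4-O5. C7-O5 drops to a single bond, as do C1-C4 and C6-C2, and C2-C1 rises to a double bond. A new six-membered ring thus runs through C1, C2, C6, C7, O5 and C4, and the methylene carbon bridges C4 and C6. The one group that is changed stands on C1: a methyl group in the methyl member, a chlorine atom in the chloro member. On each side it sits on C1, itself an atom whose bonds change, with C4 as its neighbour on one hand and C2 on the other. From the new bond C6-C7 the group lies further off, with C2 between C1 and C6.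

The same structures, those optimised at B3LYP-D3(BJ)/def2-SVP, are used at both levels; one definition serves both members: right-hand side less left-hand side, taken between the separate, relaxed molecules of the two sides; which member has the lower, that is the more negative, reaction energy is said only for differences above 1.0 kcal/mol; gas phase and electronic energy are common to the four reaction energies.

At M06-2X/def2-TZVP the reaction energy of the methyl member is -20.6 kcal/mol and that of the chloro member -19.0 kcal/mol; the methyl member's reaction energy is the lower of the two, by 1.6 kcal/mol.

Taken at ωB97M-V/def2-TZVP, the reaction energy is -21.2 kcal/mol in the methyl member's case and -19.7 kcal/mol in the chloro member's; the difference comes to 1.5 kcal/mol, and the lower value belongs to the methyl member.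

Run the chloro member's reaction forwards and the methyl member's backwards, on paper: the energy of that exchange is the chloro member's reaction energy less the methyl member's.

The shifts from M06-2X/def2-TZVP to ωB97M-V/def2-TZVP are -0.6 kcal/mol (the methyl member) and -0.7 kcal/mol (the chloro member); with its sign, the difference is +1.6 kcal/mol before and +1.5 kcal/mol after the change, 0.1 kcal/mol apart.

For this class the count runs over 527 pairs, which draw on 530 reactions: by size, reaction energies shift by 0.7 kcal/mol in the median and differences change by 0.2 kcal/mol; eight in ten differences change by no more than 0.5 kcal/mol; ranking is possible at M06-2X/def2-TZVP for 373 pairs: at ωB97M-V/def2-TZVP the ranking comes out the same in 354, opposite in none, too close to call in 19; this pair was itself counted.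

In the case of one more pair from this class, the difference at ωB97M-V/def2-TZVP can be put equal to the one at M06-2X/def2-TZVP, a rule that is off by 0.5 kcal/mol or less eight times out of ten; the ranking is kept in 354 of 373 ranked pairs; single reaction energies are shifted at least twice as much, 0.7 kcal/mol against 0.2 kcal/mol in the median; the accuracy of either level is not what these counts test.

For this pair the rule is off by 0.1 kcal/mol, a miss within the 0.5 kcal/mol that covers eight pairs in ten; the methyl member stays the lower member, at M06-2X/def2-TZVP and at ωB97M-V/def2-TZVP.

How often such an estimate holds was counted on some computed cases of the class; for further cases it may hold less often.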